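`COC(=O)[C:8]1=[C:10](c2cc(F)cc(F)c2)[N:9](C)[C:7](=[O:6])[C:4]1=[O:3]`

A methyl group on N9, a difluorophenyl ring on C10 and a methyl ester on C8 are what catch the eye in `COC(=O)[C:8]1=[C:10](c2cc(F)cc(F)c2)[N:9](C)[C:7](=[O:6])[C:4]1=[O:3]`, and next to them stand two bonded carbonyl carbons, C7 with O6 and C4 with O3. The product side holds two molecules, `COC(=O)[C:8](/[C:10](c1cc(F)cc(F)c1)=[N:9]/C)=[C:4]=[O:3]` and `[C-:7]#[O+:6]`. As drawn, from left to right, this step is a loss of carbon monoxide from a pyrrole-2,3-dione to an imidoylketene.

The reactant is one five-membered ring that runs C4, C7, N9, C10, C8 and back to C4. C7 is an amide carbonyl carbon, bonded to N9 on one side and to C4 on the other, and C4 is a ketone carbon. Two bonds break: N9-C7 and C7-C4. Both belong to C7, so the ring opens and C7 departs with O6 alone. C7-O6, a double bond in the reactant, is drawn as the triple bond of carbon monoxide in the product, with a formal negative charge on C7 and a formal positive charge on O6. The drawing shows no bond between two atoms that were unbonded in the reactant: the other changes lie in bonds already present. In the open chain, C8-C10 drops to a single bond, N9-C10 rises to a double bond and C4-C8 rises to a double bond. The imine of the product is made up of N9 and C10, and the ketene of C8, C4 and O3.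

The level is B3LYP-D3(BJ)/def2-SVP in the gas phase, for geometries and harmonic frequencies too; throughout this class one molecule becomes two; for both reaction energies the reactant side's energy is taken off the product side's: a difference between the separate, relaxed molecules of the two sides; each species counts as an ideal gas at 1 atm, 298.15 K. The electronic reaction energy of this step, 38.8 kcal/mol, becomes 22.5 kcal/mol in free energy: the correction amounts to -16.3 kcal/mol. By itself the entropy term is -13.2 kcal/mol: each of the two products has translation and rotation of its own, where the one reactant had a single share; zero-point energy and thermal enthalpy make up the other -3.1 kcal/mol of the correction. Class aside, over 8,144 computed steps in which one molecule becomes two, none larger than 24 non-hydrogen atoms, the corrections have their median at -15.1 kcal/mol; -17.1 kcal/mol to -13.3 kcal/mol holds four in five; so a step of no known class is estimated by its electronic reaction energy less 15.1 kcal/mol, with 2.0 kcal/mol as the margin. The margin is too narrow for some kinds of splitting, though, which take off about 18 kcal/mol. For the 226 steps counted in this class alone the correction has a median of -16.5 kcal/mol and spans -17.0 kcal/mol to -15.8 kcal/mol in four cases of five; this step's own correction lies inside that range. The finer rule puts the reaction energy in free energy of a further step of the class at its electronic reaction energy less 16.5 kcal/mol, margin 0.7 kcal/mol, that range's farthest reach from its median; what the margin covers is the correction's spread, not the error of a reaction energy. Here the rule by the count of molecules yields 23.7 kcal/mol and the calculation 22.5 kcal/mol: a gap of 1.2 kcal/mol, inside that rule's margin of 2.0 kcal/mol. The class's rule on this step: 38.8 kcal/mol less 16.5 kcal/mol gives 22.3 kcal/mol, 0.2 kcal/mol from the computed 22.5 kcal/mol, inside the class's margin of 0.7 kcal/mol; the nearer estimate is the class's. With the geometries unchanged, a better level, ωB97M-V/def2-TZVP, gives this step an electronic reaction energy of +27.8 kcal/mol.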